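The bonds to be made and broken carry their atom labels in the reaction `C=[C:3](N)[CH2:5][C:2](C)(N)[O:7]C>>C[C:2](N)=[CH2:5].C=[C:3](N)[O:7]C`. In this step, as in every member of its class, a carbon-oxygen bond forms, a carbon-carbon bond breaks, a carbon-oxygen bond breaks and a carbon-carbon single bond becomes a double bond; the members are steps that start from one molecule, all from two public data sets and recomputed here. In the steps of one class the same bonds change and the same ones share an atom; the members have at most 10 non-hydrogen atoms. The reactant `C=[C:3](N)[CH2:5][C:2](C)(N)[O:7]C` is one open-chain molecule with two amino groups and one methoxy group. C3 bears an amino group, a double bond to a terminal methylene group, and the single bond to C5. C5 is a methylene carbon between C3 and C2. C2 carries no hydrogen: its four neighbours are a methyl group, an amino group, C5 and O7. O7 is the oxygen of the methoxy group. C3-O7 forms, joining that oxygen to the amino-bearing carbon of the double bond. C2-O7 breaks and C5-C3 breaks in the same step, which cuts the chain into two molecules. At the saddle point C2, C5, C3 and O7 form a ring of four atoms. C2-C5 rises to a double bond in the product `[CH2:5]=[C:2](C)N`, whose C2 also bears the methyl and amino groups. The other product, `C=[C:3](N)[O:7]C`, has the methoxy oxygen on C3, beside the amino group and the terminal methylene group. The geometries come from B3LYP-D3(BJ)/def2-SVP; the barriers, electronic energies in the gas phase, count from the minimum at the reactant end of the path. From B3LYP/def2-SVP to B3LYP-D3(BJ)/def2-SVP this step's barrier goes from 66.5 kcal/mol to 67.1 kcal/mol: by +0.6 kcal/mol. Of its class 343 steps are computed alike: for them that move has a median of -0.1 kcal/mol, and eight of ten lie between -0.8 kcal/mol and +0.4 kcal/mol: this step lies over the upper end of that span. A small median move, -0.1 kcal/mol: the allowance is what to mind; the barrier at B3LYP-D3(BJ)/def2-SVP of a next step computed alike is estimated by its barrier at B3LYP/def2-SVP with the class's median added, give or take 0.7 kcal/mol: the sum lay that near in eight of ten or more of the steps counted. Left as it stands, this step's 66.5 kcal/mol at B3LYP/def2-SVP lies 0.6 kcal/mol from its barrier at B3LYP-D3(BJ)/def2-SVP; adding the median gives 66.4 kcal/mol and leaves 0.7 kcal/mol: within the allowance; here the barrier at B3LYP/def2-SVP taken as it is lies nearer than the sum; the allowance is the greater distance from the median to an end of the span, so a step past the end nearer the median may still lie within it. This step is itself among the 343 steps counted.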